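The substrate is small enough to read atom by atom, and the whole change is drawn in `CC(C)[CH2:3][S:2][S@:5](C)=[O:7]>>CC(C)[CH:3]=[S:2].C[S:5][OH:7]`. C3 carries an isopropyl group and the hydrogen H3, and it is bonded to S2. S2 is bonded to S5, and S5 carries a methyl group and the oxygen O7. The atoms H3, C3, S2, S5 and O7 make up one unbranched chain, and the drawing links its two ends.

The step drawn here, read from left to right, is a syn elimination of a thiosulfinate over five centres, giving a thiocarbonyl compound and a sulfenic acid.

H3-O7 forms, while H3-C3 and S2-S5 break. In the drawn products, C3-S2 rises to a double bond and S5-O7 drops to a single bond. At the transition state, the reacting atoms form a ring of five atoms.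

What height should such a step have? The forecaster reasoned that the sulfur-sulfur bond would be weak and the sulfinyl oxygen basic. It reasoned that this step should be easier than the carbon-based sulfoxide elimination. The five-membered arrangement was expected to cost energy. The forecaster judged that an excellent leaving group would offset part of that cost.

The forecaster also weighed the bonds on each side. It reasoned that the carbon-hydrogen bond lost would be stronger than the oxygen-hydrogen bond gained. The new carbon-sulfur pi bond was expected to be weak. The forecaster concluded that the step would be uphill in electronic energy.

The calculation can now speak to both questions. What follows is electronic energy at ωB97M-V/def2-TZVP on geometries from B3LYP-D3(BJ)/def2-SVP in the gas phase, with each barrier counted from the reactant at its lowest located minimum, wherever nothing else is named. The saddle point stands at a barrier of 27.2 kcal/mol at ωB97M-V/def2-TZVP//B3LYP-D3(BJ)/def2-SVP in the gas phase, in electronic energy, above the reactant at its lowest located minimum. On the height of that saddle point, the blind forecast of 28.0 kcal/mol for the barrier in electronic energy above the reactant at its lowest located minimum at ωB97M-V/def2-TZVP//B3LYP-D3(BJ)/def2-SVP in the gas phase turned out 0.8 kcal/mol too high, which counts as a hit.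

A second starting point is available for the same saddle point. Taken from there, the figure is a barrier of 27.4 kcal/mol at ωB97M-V/def2-TZVP//B3LYP-D3(BJ)/def2-SVP in the gas phase, in electronic energy, above the minimum at the reactant end of the path.

The choice of method is a separate matter from the choice of zero. One set of structures, the saddle point and the minima on both sides as optimised at B3LYP-D3(BJ)/def2-SVP, gives a barrier in electronic energy above the reactant at its lowest located minimum in the gas phase of 17.0 kcal/mol at B3LYP-D3(BJ)/def2-SVP, 24.0 kcal/mol at B3LYP-D3(BJ)/def2-TZVP, 25.3 kcal/mol at M06-2X/def2-TZVP and 27.2 kcal/mol at ωB97M-V/def2-TZVP. Taking the geometries' own method as the reference, in electronic energy in the gas phase, the change from B3LYP-D3(BJ)/def2-SVP to B3LYP-D3(BJ)/def2-TZVP//B3LYP-D3(BJ)/def2-SVP raises the barrier, counted from the reactant at its lowest located minimum, by 7.0 kcal/mol. With the functional exchanged as well, in electronic energy in the gas phase, the change from B3LYP-D3(BJ)/def2-SVP to M06-2X/def2-TZVP//B3LYP-D3(BJ)/def2-SVP raises the barrier, counted from the reactant at its lowest located minimum, by 8.3 kcal/mol.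

Where the step leads is the remaining question. The path closes with a reaction energy of 16.5 kcal/mol at ωB97M-V/def2-TZVP//B3LYP-D3(BJ)/def2-SVP in the gas phase, in electronic energy, between the minima at the two ends of the path. The same path also shows a reaction energy of 7.4 kcal/mol at B3LYP-D3(BJ)/def2-SVP in the gas phase, in electronic energy, between the minima at the two ends of the path. The calculation further reports a reaction energy of 20.1 kcal/mol at ωB97M-V/def2-TZVP//B3LYP-D3(BJ)/def2-SVP in the gas phase, in electronic energy, between the separate, relaxed molecules of the two sides. The blind forecast of 12.0 kcal/mol for the reaction energy in electronic energy between the separate, relaxed molecules of the two sides at ωB97M-V/def2-TZVP//B3LYP-D3(BJ)/def2-SVP in the gas phase turned out 8.1 kcal/mol too low.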